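Let us start with what the drawing gives us. The reactant is `C=C/C=C\CCOC`, with labels `COC[CH2:8]/[CH:7]=[CH:9]\[CH:2]=[CH2:1]`. C8 is a saturated carbon: on one side it carries the methylene group that leads to the methoxy oxygen, on the other it is bonded to C7. From C7 the chain runs through C9 and C2 out to C1, an unsubstituted methylene end. C8 also holds H8, the hydrogen that travels.

The product is `[CH3:1]/[CH:2]=[CH:9]\[CH:7]=[CH:8]\COC`. Reading one drawing against the other, C8-H8 breaks and H8-C1 forms, so the hydrogen passes from one end of the five-carbon chain to the other. Along the chain, C8-C7 rises to a double bond, C7-C9 drops to a single bond, C9-C2 rises to a double bond, and C2-C1 drops to a single bond. C1 becomes a methyl group, and the pair of double bonds now stands next to the carbon that bears the ether oxygen.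

The saddle point for this transfer, and the minima on both sides of it, are optimised at B3LYP-D3(BJ)/def2-SVP; all other levels we look at are single points on those structures. Before any energy goes on the board, we fix our convention: unless something else is named, an energy here is an electronic energy at B3LYP-D3(BJ)/def2-SVP in the gas phase, and a barrier is counted from the reactant at its lowest located minimum.

Two questions are open. What does each change of level do to the barrier of this one step? And how high is the barrier at each of them?

We take the shifts before the barriers, keeping the geometry's own functional to begin with and changing the basis set. In the calculation, going from B3LYP-D3(BJ)/def2-SVP to B3LYP-D3(BJ)/6-31G(d)//B3LYP-D3(BJ)/def2-SVP, in electronic energy in the gas phase, raises the barrier, counted from the reactant at its lowest located minimum, by 1.4 kcal/mol. With the next basis set, going from B3LYP-D3(BJ)/def2-SVP to B3LYP-D3(BJ)/def2-TZVP//B3LYP-D3(BJ)/def2-SVP, in electronic energy in the gas phase, raises the barrier, counted from the reactant at its lowest located minimum, by 2.1 kcal/mol.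

Now the two levels of the other functional. For one of them, going from B3LYP-D3(BJ)/def2-SVP to M06-2X/6-31G(d)//B3LYP-D3(BJ)/def2-SVP, in electronic energy in the gas phase, raises the barrier, counted from the reactant at its lowest located minimum, by 2.7 kcal/mol. For its partner, going from B3LYP-D3(BJ)/def2-SVP to M06-2X/6-311+G(d,p)//B3LYP-D3(BJ)/def2-SVP, in electronic energy in the gas phase, raises the barrier, counted from the reactant at its lowest located minimum, by 3.1 kcal/mol.

That leaves the barriers themselves for the hydrogen transfer from C8 to C1: with the saddle point and the minima on both sides kept as optimised at B3LYP-D3(BJ)/def2-SVP, the barrier in electronic energy above the reactant at its lowest located minimum in the gas phase comes to 33.2 kcal/mol at B3LYP-D3(BJ)/def2-SVP, 34.6 kcal/mol at B3LYP-D3(BJ)/6-31G(d), 35.4 kcal/mol at B3LYP-D3(BJ)/def2-TZVP, 36.4 kcal/mol at M06-2X/6-311+G(d,p) and 36.0 kcal/mol at M06-2X/6-31G(d).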